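The azide `N#Cc1cccc([N:9]=[N+:2]=[N-:4])c1` carries an aryl ring on N9, with a cyano group in the meta position of that ring, while N4 at the other end of the three-nitrogen chain bears no substituent. The alkyne `[CH:1]#[C:5]C` has a methyl group on C5 and a hydrogen on C1. No bond forms at the cyano group or at the methyl group. The two reacting partners can meet in two orientations, and each orientation forms two bonds. The substituted carbon at substituted nitrogen path is drawn as `N#Cc1cccc([N:9]=[N+:2]=[N-:4])c1.C[C:5]#[CH:1]>>C[c:5]1[n:9](-c2cccc(C#N)c2)[n:2][n:4][cH:1]1`: its new bonds are N9-C5 and N4-C1, and its product `Cc1cnnn1-c1cccc(C#N)c1` has the methyl-bearing ring carbon directly beside the aryl-bearing nitrogen. The substituted carbon at terminal nitrogen path is drawn as `N#Cc1cccc([N:9]=[N+:2]=[N-:4])c1.C[C:5]#[CH:1]>>C[c:5]1[n:4][n:2][n:9](-c2cccc(C#N)c2)[cH:1]1`: its new bonds are N9-C1 and N4-C5, and its product `C[c:5]1[cH:1][n:9](-c2cccc(C#N)c2)[n:2][n:4]1` has C1 between those two substituted ring atoms. Both products contain a ring of five atoms, with the three nitrogens in a row and the two alkyne carbons joined to each other.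

The forecaster reasoned that the methyl group would push electron density toward C1. It reasoned that the cyano group would make the azide somewhat electron-poor. The forecaster thought that the filled orbital of the alkyne would then meet an empty azide orbital, which it mistakenly took to sit heaviest on N9, though that orbital is in fact heaviest on the terminal nitrogen, N4. On that premise, the forecaster judged that matching the large lobes should pair C1 with N9 and C5 with N4. The forecaster argued that this pairing should also keep the methyl group and the aryl ring on opposite corners of the forming ring. The forecaster expected that the substituted carbon at terminal nitrogen path would have the lower barrier.

The setting, unless another is named: electronic energy, ωB97M-V/def2-TZVP//B3LYP-D3(BJ)/def2-SVP, the gas phase, with a barrier measured from the separated molecules. The two barriers: the blind forecast that the substituted carbon at terminal nitrogen path would have the lower barrier does not hold: the barrier in electronic energy above the separated molecules at ωB97M-V/def2-TZVP//B3LYP-D3(BJ)/def2-SVP in the gas phase on the substituted carbon at terminal nitrogen path, 20.7 kcal/mol, and that on the substituted carbon at substituted nitrogen path, 19.8 kcal/mol, are about the same. Set side by side, the barrier in electronic energy above the separated molecules at ωB97M-V/def2-TZVP//B3LYP-D3(BJ)/def2-SVP in the gas phase of the substituted carbon at substituted nitrogen path and that of the substituted carbon at terminal nitrogen path lie 0.9 kcal/mol apart, which counts as about the same. For the pair of orientations, the substituted carbon at substituted nitrogen path and the substituted carbon at terminal nitrogen path lie too close to name a winner. On the product side, the reaction energy in electronic energy between the separate, relaxed molecules of the two sides at ωB97M-V/def2-TZVP//B3LYP-D3(BJ)/def2-SVP in the gas phase on the substituted carbon at terminal nitrogen path, -70.7 kcal/mol, and that on the substituted carbon at substituted nitrogen path, -70.1 kcal/mol, are about the same.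

The transition states come next, and with them bond orders and charges: by bond order is meant the Wiberg bond order in the IAO basis, by charge the IAO charge, at B3LYP-D3(BJ)/def2-SVP. The transition state is early in both paths. The two paths are about the same in the mean share of their change in bond order that the two forming bonds have made and the charge on N4, all at the transition state. The balance between the forming bonds is a point of difference: the synchronicity at the transition state of the substituted carbon at substituted nitrogen path, 0.83, is smaller than that at the transition state of the substituted carbon at terminal nitrogen path, 0.95. Read bond by bond, at the transition state of the substituted carbon at terminal nitrogen path, N4-C5 and N9-C1 are about equally far along.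

The aryl-bearing nitrogen offers a contrast in charge: the charge on N9 at the transition state of the substituted carbon at terminal nitrogen path, -0.18 e, is more positive than that at the transition state of the substituted carbon at substituted nitrogen path, -0.21 e. The alkyne carbons carry charges of their own, and the calculation places C5 with a charge of 0.03 e at the transition state of the substituted carbon at substituted nitrogen path beside C1 with a charge of -0.22 e. The other orientation shows C5 with a charge of -0.01 e at the transition state of the substituted carbon at terminal nitrogen path beside C1 with a charge of -0.19 e.

The last comparison uses the method of the geometries: the barrier in electronic energy above the separated molecules at B3LYP-D3(BJ)/def2-SVP in the gas phase on the substituted carbon at substituted nitrogen path, 13.7 kcal/mol, is lower than that on the substituted carbon at terminal nitrogen path, 14.8 kcal/mol.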